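In `C[N:6]([N:3]=O)[CH2:9][CH3:4]>>C[N:6]=[CH2:9].O=[N:3][CH3:4]`, C4-N3 has to form, and C9-C4 and N6-N3 have to break. The steps of its class are taken from two public data sets and computed anew: those in which the same pattern of bonds between the same elements forms, breaks and changes in order.

What is the starting molecule? It is a nitrosamine, `[CH3:4][CH2:9][N:6](C)[N:3]=O`. Its amine nitrogen, N6, carries three groups: a methyl group, an ethyl group and the nitroso group. The ethyl group consists of C9, a methylene carbon bonded to N6, and C4, its terminal methyl carbon. The nitroso group consists of N3, joined to N6 by a single bond, and an oxygen atom, joined to N3 by a double bond.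

Which atoms react? There are four, linked as drawn in a chain: C4 to C9, C9 to N6, N6 to N3. The methyl group on N6 and the oxygen on N3 stay where they are. C4 keeps its three hydrogens and C9 its two, and the step moves no hydrogen.

Which bonds are lost? C9-C4 breaks and N6-N3 breaks. That leaves two fragments, C9 and N6 in one, N3 and C4 in the other.

What shape do the reacting atoms take at the saddle point? There, C4, C9, N6 and N3 form a ring of four atoms.

What is new in the products? C4-N3 forms, and N3 now bears the methyl carbon C4 beside its oxygen. This product is nitrosomethane, `CN=O`. C9-N6 rises to a double bond, and N6 now bears C9 and its methyl group. This product is the imine `C=NC`.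

Both barriers are electronic energies in the gas phase, counted from the minimum at the reactant end of the path, on geometries from B3LYP-D3(BJ)/def2-SVP. This step's barrier reads 88.2 kcal/mol at M06-2X/def2-TZVP and 87.5 kcal/mol at ωB97M-V/def2-TZVP, a move by -0.7 kcal/mol. Over 48 steps of the class, computed alike, that change has a median of -1.0 kcal/mol; its middle eight tenths run from -1.9 kcal/mol to 0.0 kcal/mol: this step lies inside that span. The barrier at M06-2X/def2-TZVP with the class's median added came within 1.0 kcal/mol of the barrier at ωB97M-V/def2-TZVP in eight of ten or more of these steps: allow for as much on a next step of the class. For this step too the sum came within the allowance: 87.2 kcal/mol, 0.3 kcal/mol from its barrier at ωB97M-V/def2-TZVP; taken as it is, the barrier at M06-2X/def2-TZVP misses that at ωB97M-V/def2-TZVP by 0.7 kcal/mol; this step is one of the 48 steps counted.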